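The question: for `C[CH2:6][CH2:4][OH:3].O[NH:1][CH:10]=[O:5]>>[O:3]=[CH2:4].C[CH2:6][CH:10]([OH:5])[NH:1]O`, which bonds have to be made and broken, and what barrier does the calculation find for the step? The bonds to be made are C6-C10 and H3-O5, and the bonds to be broken are C4-C6 and O3-H3. The bonds that change in this step: a carbon-carbon bond forms, a hydrogen-oxygen bond forms, a carbon-carbon bond breaks, a hydrogen-oxygen bond breaks, a carbon-oxygen single bond becomes a double bond and a carbon-oxygen double bond becomes a single bond; the members of its class, steps that start from two molecules, drawn from a public data set and recomputed here, share this pattern. The class takes in which changing bonds share an atom and leaves out all else in a structure; in size the members go up to 10 non-hydrogen atoms. The first molecule is propanol, `C[CH2:6][CH2:4][OH:3]`, with the chain running from the methyl group through C6 and C4 to O3; C4 carries two hydrogens besides C6 and O3, and O3 carries H3. The second is a formamide with a hydroxyl group on nitrogen, `[O:5]=[CH:10][NH:1]O`: C10 carries one hydrogen, a double bond to O5 and a single bond to N1, and N1 carries one hydrogen besides its hydroxyl group. C6 crosses with its methyl group and two hydrogens from C4 to C10, and H3 crosses from O3 to O5. C4-O3 rises to a double bond and C10-O5 drops to a single bond. At the saddle point six of the seven named atoms form a ring, and the other labelled atom lies outside it. C4 leaves with O3 as formaldehyde, `[CH2:4]=[O:3]`. In `C[CH2:6][CH:10]([OH:5])[NH:1]O`, C10 bears a new ethyl group through C6 and a new hydroxyl group made of O5 and the former H3, beside its own hydrogen and N1. Barriers from the separated molecules, in electronic energy, in the gas phase, on geometries optimised at B3LYP-D3(BJ)/def2-SVP. This step's barrier is 76.9 kcal/mol at M06-2X/def2-TZVP and 79.0 kcal/mol at ωB97M-V/def2-TZVP: it moves by +2.1 kcal/mol. In its class, 119 steps computed alike, the same change comes to +1.4 kcal/mol in the median and to between -0.2 kcal/mol and +2.2 kcal/mol in eight of ten: this step lies inside that span. A median move of +1.4 kcal/mol is less than the scatter around it: the allowance counts for more than the median; the barrier at ωB97M-V/def2-TZVP of a next step computed alike is estimated by its barrier at M06-2X/def2-TZVP with the class's median added, give or take 1.6 kcal/mol: of the steps counted, eight of ten or more bear that out. This step's own barriers, 76.9 kcal/mol at M06-2X/def2-TZVP and 79.0 kcal/mol at ωB97M-V/def2-TZVP, differ by 2.1 kcal/mol; the sum with the median, 78.3 kcal/mol, is 0.7 kcal/mol off, within the allowance. This step belongs to the 119 steps counted.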